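A first look at the structures goes to the sulfur ring and to the chain it becomes: `C[Si](C)(C)C[C:1]1=[CH:2][CH2:4][S:9][CH:8]=[CH:6]1>>C[Si](C)(C)C/[C:1]([CH:2]=[CH2:4])=[CH:6]/[CH:8]=[S:9]`. The forecaster thought at once of the thiocarbonyl end of that chain, and of what the ring would give up to make it.

Which bonds change as drawn? The ring holds six atoms, S9, C4, C2, C1, C6 and C8, and C4 is its saturated carbon, bound to S9. The trimethylsilylmethyl group stands on C1. S9-C4 breaks. S9-C8, C4-C2 and C1-C6 each rise to a double bond, and C2-C1 and C6-C8 each drop to a single bond. The step drawn here, read from left to right, is a six-electron ring opening of a 2H-thiopyran, in which the bond from sulfur to the saturated ring carbon breaks, to an open-chain thiocarbonyl compound with a cis middle double bond.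

How costly should that be? The forecaster reasoned that a carbon-sulfur double bond would be a poor replacement for the carbon-sulfur single bond traded away, and mistakenly counted a carbon-carbon pi bond as lost too, though the chain has as many of those as the ring. It concluded that the opening should be distinctly uphill. The group on C1 was thought to stand too remote from the breaking bond to change the barrier more than slightly. The barrier should amount to a good part of the energy of reaction plus the intrinsic cost of reorganising the bonds. The forecaster guessed one figure for that barrier.

Where on the path should the transition state lie? The forecaster reasoned that an uphill step should have its transition state displaced toward the product. It concluded that the transition state would be late. The breaking bond would then be stretched beyond its normal length. The forecaster guessed one length for it.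

What stands at the top of the path? The optimised structure there is a transition state with a single imaginary frequency of 226i cm-1.

How far has S9-C4 stretched? The optimised reactant has S9-C4 at 1.84 Å at the reactant end of the path, and the transition state has S9-C4 at 2.60 Å at the transition state. The forecast of 2.35 Å for S9-C4 was 0.25 Å too short.

How is charge shared between the two atoms of that bond? The charges are IAO charges and the bond orders are of Wiberg's kind, in the IAO basis, at B3LYP-D3(BJ)/def2-SVP. The reactant has S9 with a charge of 0.18 e at the reactant end of the path and C4 with a charge of -0.31 e. The transition state has S9 with a charge of -0.05 e at the transition state and C4 with a charge of -0.21 e.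

How far have the bonds of the ring come? The structure at the top shows S9-C4 with a bond order of 0.31. S9-C4 stands at 75% of its change in bond order. Among the remaining ring bonds, the calculation has S9-C8 with a bond order of 1.57, C4-C2 with a bond order of 1.59 and C1-C6 with a bond order of 1.40. Beside them stand C2-C1 with a bond order of 1.27 and C6-C8 with a bond order of 1.37. As to the place of this point on the path, the blind forecast that the transition state would be late holds: this is a late transition state.

How high is the climb? Unless the sentence names something else, read every energy as electronic energy at ωB97M-V/def2-TZVP on geometries from B3LYP-D3(BJ)/def2-SVP in the gas phase and every barrier as measured from the minimum at the reactant end of the path. The open-chain product comes with a 25.5 kcal/mol reaction energy in electronic energy between the minima at the two ends of the path at ωB97M-V/def2-TZVP//B3LYP-D3(BJ)/def2-SVP in the gas phase. The path to it passes over a barrier that comes to 29.8 kcal/mol in electronic energy above the minimum at the reactant end of the path at ωB97M-V/def2-TZVP//B3LYP-D3(BJ)/def2-SVP in the gas phase. The blind forecast of 33.0 kcal/mol for the barrier in electronic energy above the minimum at the reactant end of the path at ωB97M-V/def2-TZVP//B3LYP-D3(BJ)/def2-SVP in the gas phase was 3.2 kcal/mol too high.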